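The reaction as drawn is `COC1C([C@@H]([C@@](C(=O)C=1)(O)[C@H]([CH:2]=[CH2:5])c1ccccc1)O)=O.C1CCC(CC1)[C:8]#[N+:4][O-:6]>>C1C(=O)[C@@]([C@@H](O)C(C=1OC)=O)([C@H]([C@H:2]1[CH2:5][C:8](=[N:4][O:6]1)C1CCCCC1)c1ccccc1)O`. In the substrate, C2 is the internal alkene carbon and C5 the terminal methylene. C2 is joined to a carbon bearing a phenyl group, and that carbon is joined to a ring carbon bearing a hydroxyl group. In the cyclohexyl nitrile oxide, C8 carries the cyclohexyl ring and is triply bonded to N4, which bears O6. In the product, C5-C8 and C2-O6 are new bonds, C5-C2 has dropped to a single bond, and C8-N4 is drawn as a double bond. The product carries a new five-membered ring holding one nitrogen and one oxygen.

This is a cycloaddition of a nitrile oxide to a terminal alkene.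

What can be foreseen from these structures? The forecaster saw the structures, the changing bonds, the method and what was asked, but no number.

Which new bond should be the shorter at the saddle point? The forecaster reasoned that C5 was open and that C8 had a large orbital coefficient, so C5-C8 should be the shorter of the two. The forecaster reasoned that C2 carried a branched benzylic substituent on a quaternary ring carbon, and that this should keep O6 further from C2. The forecaster assumed that the cyclohexyl group on C8 would change this picture little.

What should the barrier be? The forecaster judged the alkene unactivated because a saturated carbon separated it from the ring. The forecaster reasoned that hydroxyl groups and the phenyl ring could stabilise the first contact of the partners. It thought that some of this contact should be lost at the transition state, which would put the barrier somewhat above that of simple partners.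

Now the height itself. Both energies and geometries stem from OrbMol v2, which is a neural network potential. The potential was fitted to ωB97M-V with def2-TZVPD. A small network trained on like steps at the potential's target DFT level corrected both geometries and energies. The scale is gas-phase electronic energy, from the partners' complex. The calculation arrives at a 21.0 kcal/mol barrier. The blind guess of 16.0 kcal/mol for the barrier lay 5.0 kcal/mol too low. The start is one located arrangement of the partners, in one conformer, which need not be the lowest.

The overall balance comes next. The step comes with a reaction energy of -38.5 kcal/mol from one end of the path to the other.

How far have the bonds changed at the saddle point? GFN2-xTB supplied charges and Wiberg bond orders. The two new links show a bond order of 0.28 for C5-C8 in the transition state and a bond order of 0.20 for C2-O6. The transition state also shows a bond order of 1.67 for C5-C2, a bond order of 2.10 for C8-N4 and a bond order of 1.37 for N4-O6.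

How close do C5 and C8 stand? The optimised structures give C5-C8 measuring 1.51 Å at the path's end and a C5-C8 distance of 2.14 Å at the saddle. The forecast of 2.21 Å for C5-C8 came out 0.07 Å too long.

That leaves the carbon-oxygen link. The same structures give C2-O6 of length 1.45 Å at the product end and a C2-O6 distance of 2.28 Å at the transition state. The guess of 2.42 Å for C2-O6 came out 0.14 Å too long.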